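A: Here is the step: `[RhH:1]<-1(<-[CH2:3]=[CH:4]1Cn1ccc(c1)N1C[C@H](COC)OC1=O)(<-[C-]#[O+])(<-[P](C)(C)C)<-[C-]#[O+]>>[Rh:1](<-[C-]#[O+])(<-[C-]#[O+])([C@@H:4](Cn1cc(cc1)N1C(O[C@H](C1)COC)=O)[CH3:3])<-[P](C)(C)C`. As drawn, C3-H1 forms, and Rh1-H1 and Rh1-C3 break.

B: The change drawn is an insertion of an alkene into a rhodium-hydrogen bond that gives the branched alkyl.

A: What sits on the metal besides H1 and the alkene?

B: At the start Rh1 carries trimethylphosphine and two carbon monoxide ligands. The alkene is the tip of an allyl arm on the nitrogen of a pyrrole ring. That ring carries an oxazolidinone through its nitrogen, and the oxazolidinone bears a methoxymethyl group on a stereocentre that the step leaves untouched.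

A: Where do the geometries come from?

B: Both energies and geometries come from a neural network potential, OrbMol v2.

A: How does the alkene face H1 in the drawn start?

B: At the start the alkene lies across the line from Rh1 to H1, so its turn is part of the climb.

A: Were other arrangements around the metal tried?

B: Forms with the ligands rearranged were not computed.

A: How do the bonds change on the climb?

B: Rh1-H1 is 1.57 Å at the outset and 1.62 Å at the top. C3-H1 is 1.63 Å at the top and 1.09 Å at the finish. At the top Rh1-C3 comes to 2.23 Å. At the top Rh1-C4 is 2.11 Å. At the outset C4-C3 is 1.39 Å, at the top 1.43 Å, at the finish 1.53 Å.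

A: What is the shape of the core at the saddle?

B: At the top the angle C4-Rh1-H1 comes to 77°. The angle Rh1-H1-C3 is 87° at the top. At the finish C3 is a methyl group on C4, and C4 holds Rh1, a hydrogen and the methylene that leads to the pyrrole nitrogen.

A: How were the energies refined?

B: OrbMol v2 imitates ωB97M-V/def2-TZVPD, and a small network trained at this level on similar steps corrected the electronic energies.

A: Does anything lie outside those energies?

B: Zero-point energy is missing from the electronic energies, and a hydrogen moves in this step.

A: How tall is the climb?

B: Barriers start from the starting form, in gas-phase electronic energy. The path crosses a saddle point 16.9 kcal/mol above the start. One starting conformer stands behind the barrier.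

A: And where does the step end up?

B: The end lies 6.7 kcal/mol below the start.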